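`Cl/[CH:1]=[CH:6]/[CH:5]=[CH2:3].COC(=O)[C:8](CO)=[CH2:4]`

What does this ring closure do when the group on C8 is hydroxymethyl in one member and fluoro in the other?

Start with what the drawings show. The diene `[CH2:3]=[CH:5]/[CH:6]=[CH:1]/Cl` carries a chlorine on its end carbon C1, and its other end, C3, is a methylene. Its partner is `[CH2:4]=[C:8](CO)C(=O)OC` in the hydroxymethyl member and `[CH2:4]=[C:8](F)C(=O)OC` in the fluoro member. In each partner the ester group and the varied group stand together on C8, and the other alkene end, C4, is a methylene. Two bonds form, C3-C4 and C1-C8. Along the old diene, C6-C1 and C3-C5 each drop to a single bond and C5-C6 rises to a double bond, while C4-C8 drops to a single bond as well. The change sits on C8, an atom that gains a bond, and the chlorine stands on C1, the atom that bonds to it.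

The forecaster reasoned that fluorine would take up almost no room at C8 and would leave the alkene poorer in electrons. It expected the hydroxymethyl group to donate weakly and to blunt reactivity. It thought that this group would collide with the diene carbons and the chlorine. The forecaster expected the fluoro member to have the lower barrier and guessed a gap between the two.

The level is ωB97M-V/def2-TZVP//B3LYP-D3(BJ)/def2-SVP in the gas phase and the energies are given in electronic energy, unless something else is named; a barrier is counted from the separated molecules. Now the barriers in the calculation. The blind forecast that the fluoro member would have the lower barrier does not hold: the barrier in electronic energy above the separated molecules at ωB97M-V/def2-TZVP//B3LYP-D3(BJ)/def2-SVP in the gas phase for the fluoro member, 18.3 kcal/mol, is higher than that for the hydroxymethyl member, 16.8 kcal/mol. As for the size of the gap, the blind forecast of 2.5 kcal/mol for the gap by which the fluoro member would lie below the other, both barriers taken in electronic energy above the separated molecules at ωB97M-V/def2-TZVP//B3LYP-D3(BJ)/def2-SVP in the gas phase, came out 4.0 kcal/mol too large. The barrier in electronic energy above the separated molecules at ωB97M-V/def2-TZVP//B3LYP-D3(BJ)/def2-SVP in the gas phase of the hydroxymethyl member lies 1.5 kcal/mol below that of the fluoro member.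

Now look at each transition state. The varied group stands on C8. The bond to ask about is C1-C8, and then C3-C4. In the optimised structures, C1-C8 at the transition state of the hydroxymethyl member, 2.50 Å, is longer than C3-C4, 2.08 Å. C1-C8 at the transition state of the fluoro member, 2.51 Å, is longer than C3-C4, 2.05 Å. The bond orders are of Wiberg's kind, in the IAO basis, at B3LYP-D3(BJ)/def2-SVP. Turning to progress, at the transition state of the hydroxymethyl member, C1-C8 is less advanced than C3-C4. At the transition state of the fluoro member, C1-C8 is less advanced than C3-C4. Set side by side, the two members are about the same in the C3-C4 distance, the C1-C8 distance, the share of its change in bond order that C3-C4 has made and the share of its change in bond order that C1-C8 has made, all at the transition state. On the place along the path, the transition state is early in both members.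

At the end of the step stand the rings `COC(=O)[C@@]1(CO)CCC=C[C@@H]1Cl` and `COC(=O)[C@]1(F)CCC=C[C@H]1Cl`. For these two products, the reaction energy in electronic energy between the separate, relaxed molecules of the two sides at ωB97M-V/def2-TZVP//B3LYP-D3(BJ)/def2-SVP in the gas phase for the fluoro member, -47.4 kcal/mol, and that for the hydroxymethyl member, -47.6 kcal/mol, are about the same. Finally, for you to weigh beside those barriers: the barrier in electronic energy above the separated molecules at B3LYP-D3(BJ)/def2-SVP in the gas phase for the fluoro member, 10.7 kcal/mol, is higher than that for the hydroxymethyl member, 9.2 kcal/mol.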